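The question is which bonds change between the two sides of this step, and how far its reaction energy is corrected. In `COC(=O)C[N+:9]([B-:2](Cl)(Cl)[CH2:6][CH:5]=[CH2:3])=[CH2:1]>>COC(=O)C[N:9]([B:2](Cl)Cl)[CH2:1][CH2:3][CH:5]=[CH2:6]`, two chlorine atoms sit on B2, next to the bond that breaks, and a methylene bearing the methyl ester group sits on N9, next to the carbon C1 that takes the new bond. As drawn, from left to right, this step is a transfer of the allyl group from boron to the imine carbon within the adduct of an allylborane with an imine, over a ring of six, giving an aminoborane.

The reactant `[CH2:3]=[CH:5][CH2:6][B-:2](Cl)(Cl)[N+:9](=[CH2:1])CC(=O)OC` is one molecule with two formal charges, minus on B2 and plus on N9. Its iminium unit is the double bond N9-C1, ending in the methylene carbon C1. Its allyl chain runs from C6, the carbon attached to B2, through C5 to the terminal carbon C3, and the double bond of that chain is C3-C5.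

The product `[CH2:6]=[CH:5][CH2:3][CH2:1][N:9](CC(=O)OC)[B:2](Cl)Cl` is also one molecule, and it carries no formal charges. One bond is new on this side: C3-C1 forms, joining the far end of the allyl chain to the methylene carbon. One bond is gone: C6-B2 breaks, which leaves B2 with three bonds in place of four. The double bond changes its place in the chain: C3-C5 drops to a single bond, and C5-C6 rises to a double bond. N9-C1 drops to a single bond. The chain on N9 now runs through C1, C3 and C5 and ends at the terminal carbon C6.

In this class one molecule becomes another; the geometries, the harmonic frequencies and the energies all come from one level, B3LYP-D3(BJ)/def2-SVP in the gas phase; both reaction energies are taken between the reactant and the product, each at its lowest located minimum, the reactant side's energy being taken off the product side's. The correction of this step is +1.7 kcal/mol: its reaction energy is -24.5 kcal/mol in electronic energy and -22.8 kcal/mol with zero-point energy. The correction is a change in zero-point energy, the energy that every vibration keeps even at absolute zero: as many molecules leave as entered, and what changes is how stiff the vibrations are. Leaving the class aside and counting all 17,607 computed steps in which one molecule becomes another, none larger than 26 non-hydrogen atoms, the middle one of the corrections is 0.0 kcal/mol; four in five stay between -0.9 kcal/mol and +1.9 kcal/mol; where no class is known, the rule by the count of molecules adds nothing to the electronic reaction energy; keep a margin of 1.9 kcal/mol. Counting this class alone, 192 steps give a median correction of +1.8 kcal/mol, four in five between +1.5 kcal/mol and +2.1 kcal/mol; this step lies inside that range. On a further step of the class the estimate of the reaction energy with zero-point energy is its electronic reaction energy plus 1.8 kcal/mol, with a margin of 0.3 kcal/mol (how far that range reaches from its median: at least four in five of the counted steps stay within that margin); it is the correction's spread that the margin measures: how accurate the reaction energy is at this level is another matter. Worked on this step, the rule by the count of molecules keeps -24.5 kcal/mol; the calculation has -22.8 kcal/mol; the two lie 1.7 kcal/mol apart, inside the count's margin of 1.9 kcal/mol. With the class's median instead, -24.5 kcal/mol plus 1.8 kcal/mol makes -22.7 kcal/mol, 0.1 kcal/mol away from the computed -22.8 kcal/mol, inside the class's margin of 0.3 kcal/mol; on this step the class's rule is the closer of the two.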